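Bonds to make and break in `NC(=O)[CH:2]=[CH2:5].FC(F)(F)[C:8](=[O:10])[O:1][OH:9]>>NC(=O)[C@H:2]1[CH2:5][O:9]1.FC(F)(F)[C:8]([OH:10])=[O:1]`: make C5-O9, C2-O9 and H9-O10; break O9-H9 and O9-O1. The step drawn here, read from left to right, is an epoxidation of an alkene by a peracid (the Prilezhaev reaction).

Three further bonds keep their atoms and change order: C5-C2 drops to a single bond, O1-C8 rises to a double bond, and C8-O10 drops to a single bond.

The alkene partner is acrylamide, `[CH2:5]=[CH:2]C(N)=O`, with its double bond between C2 and C5. C5 is a methylene end with two hydrogens. C2 carries one hydrogen and the primary amide group, whose carbonyl carbon is bonded directly to C2 and whose nitrogen bears two hydrogens. The oxidant is trifluoroperacetic acid, `[O:10]=[C:8]([O:1][OH:9])C(F)(F)F`. Its peroxy chain runs from C8 through O1 to O9, and O9, the terminal oxygen, is bonded only to O1 and H9. C8 carries the trifluoromethyl group and the carbonyl oxygen O10.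

So O9 is the oxygen that passes to the alkene, and O1 stays on C8. H9 leaves O9 and ends up on O10. Both carbons of the alkene bond to that one oxygen, O9. The amide group and the trifluoromethyl group carry no bond that changes in this step.

New in the epoxide `NC(=O)[C@H:2]1[CH2:5][O:9]1` is the three-membered ring of C2, C5 and O9, with a defined configuration at C2 as drawn. The other product is trifluoroacetic acid, `[O:1]=[C:8]([OH:10])C(F)(F)F`, with the former H9 on O10 and O1 as its carbonyl oxygen.

Barriers from the separated molecules, in electronic energy, in the gas phase, on geometries optimised at B3LYP-D3(BJ)/def2-SVP. +11.9 kcal/mol: by so much this step's barrier moves from B3LYP-D3(BJ)/def2-SVP, 9.1 kcal/mol, to ωB97M-V/def2-TZVP, 21.0 kcal/mol. Eight of ten of the 149 steps of its class computed alike show a move between +10.9 kcal/mol and +13.4 kcal/mol, with a median of +12.4 kcal/mol: this step lies inside that span. For a next step of this class computed alike: add the class's median to the barrier at B3LYP-D3(BJ)/def2-SVP and allow for 1.5 kcal/mol: so near the sum came to the barrier at ωB97M-V/def2-TZVP in eight of ten or more of these steps. Tried on this step: 21.5 kcal/mol expected, 21.0 kcal/mol found at ωB97M-V/def2-TZVP: off by 0.5 kcal/mol, inside the allowance.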